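How high is the barrier of this step, and how far does the number differ from level to level of theory?

In `CS(=O)(=O)/[CH:6]=[CH:4]/[CH:3]=[CH2:7].O=C1NC(=O)[CH:1]=[CH:5]1>>CS(=O)(=O)[C@H:6]1[CH:4]=[CH:3][CH2:7][C@@H:5]2C(=O)NC(=O)[C@H:1]12`, the methylsulfonyl group sits on C6, at one end of the chain C6, C4, C3, C7, and the other end, C7, is a methylene end. C5 and C1 are the two doubly bonded carbons of the five-membered ring, and each is bonded to a carbonyl carbon of that ring. Two bonds form, C7-C5 and C6-C1, and a new six-membered ring closes. C3-C4 rises to a double bond, while C4-C6, C7-C3 and C5-C1 each drop to a single bond. As drawn, from left to right, this step is a Diels-Alder reaction.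

At the saddle point the reacting atoms form a ring of six atoms, in the exo arrangement. This saddle point and the minima on both sides were optimised at B3LYP-D3(BJ)/def2-SVP, and every other level here is a single point on those geometries. What barrier does each level give? What reaction energy? How large is each shift against the geometry's own level?

Energies are given in electronic energy at B3LYP-D3(BJ)/def2-SVP in the gas phase and a barrier is counted from the separated molecules, unless something else is named. The calculation gives a 6.5 kcal/mol barrier above the separated molecules, in electronic energy at B3LYP-D3(BJ)/def2-SVP in the gas phase. Four single points come next. With the same basis set, the dispersion term left out, the calculation arrives at a 19.2 kcal/mol barrier above the separated molecules, in electronic energy at B3LYP/def2-SVP//B3LYP-D3(BJ)/def2-SVP in the gas phase. Keeping the dispersion term and changing the basis set yields a 7.7 kcal/mol barrier above the separated molecules, in electronic energy at B3LYP-D3(BJ)/6-31G(d)//B3LYP-D3(BJ)/def2-SVP in the gas phase. On that basis set, another functional gives an 11.8 kcal/mol barrier above the separated molecules, in electronic energy at M06-2X/6-31G(d)//B3LYP-D3(BJ)/def2-SVP in the gas phase. The fourth single point, with a functional and a basis set of its own, stands at a 15.3 kcal/mol barrier above the separated molecules, in electronic energy at ωB97X-D/6-311+G(d,p)//B3LYP-D3(BJ)/def2-SVP in the gas phase.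

Now the reaction energies. The geometry's own level comes with a reaction energy of -55.4 kcal/mol between the separate, relaxed molecules of the two sides, in electronic energy at B3LYP-D3(BJ)/def2-SVP in the gas phase. The single points, in the same order, start with a reaction energy of -43.1 kcal/mol between the separate, relaxed molecules of the two sides, in electronic energy at B3LYP/def2-SVP//B3LYP-D3(BJ)/def2-SVP in the gas phase. Then comes a reaction energy of -52.0 kcal/mol between the separate, relaxed molecules of the two sides, in electronic energy at B3LYP-D3(BJ)/6-31G(d)//B3LYP-D3(BJ)/def2-SVP in the gas phase. The third is a reaction energy of -56.9 kcal/mol between the separate, relaxed molecules of the two sides, in electronic energy at M06-2X/6-31G(d)//B3LYP-D3(BJ)/def2-SVP in the gas phase. The fourth is a reaction energy of -54.8 kcal/mol between the separate, relaxed molecules of the two sides, in electronic energy at ωB97X-D/6-311+G(d,p)//B3LYP-D3(BJ)/def2-SVP in the gas phase.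

The shifts of the barrier remain, taken in the same order of levels. The dispersion term comes to this: at B3LYP-D3(BJ)/def2-SVP, in electronic energy, the D3(BJ) dispersion term lowers the barrier, counted from the separated molecules, by 12.7 kcal/mol. For the change of basis set, in electronic energy in the gas phase, the change from B3LYP-D3(BJ)/def2-SVP to B3LYP-D3(BJ)/6-31G(d)//B3LYP-D3(BJ)/def2-SVP raises the barrier, counted from the separated molecules, by 1.2 kcal/mol. For the other functional on that basis set, in electronic energy in the gas phase, the change from B3LYP-D3(BJ)/def2-SVP to M06-2X/6-31G(d)//B3LYP-D3(BJ)/def2-SVP raises the barrier, counted from the separated molecules, by 5.3 kcal/mol. For the fourth single point, in electronic energy in the gas phase, the change from B3LYP-D3(BJ)/def2-SVP to ωB97X-D/6-311+G(d,p)//B3LYP-D3(BJ)/def2-SVP raises the barrier, counted from the separated molecules, by 8.8 kcal/mol.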